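In `[O-:9][c:5]1n2ncc(c2ncc1C(=O)OCC)C(=O)OCC.[CH3:3][Br:6]>>n1cc(c2n1[c:5]([O:9][CH3:3])c(cn2)C(=O)OCC)C(=O)OCC.[Br-:6]` one bond has to be made, O9-C3, and one has to be broken, C3-Br6. The substrate carries its formal negative charge on O9, which is bonded to the ring carbon C5; the bromomethane offers C3, bonded to Br6. In the products O9 bears C3 as a methyl group, and Br6 stands alone as bromide. The change drawn is a substitution of halide by an aryloxide.

What has to be known about this step? How high is the saddle point between the two sides, in which kind of energy, and above what? Before any figure can mean anything, its terms have to be fixed: the measure is gas-phase electronic energy, from the separated molecules, save where noted. Behind both geometries and energies stands a neural network potential, OrbMol v2. On those terms the step faces a barrier that comes to 16.3 kcal/mol in electronic energy above the separate molecules. A single initial conformer stands behind the barrier.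

Is that the figure to trust? A sceptic asks what the bare electronic energy leaves out, and the next kind of energy on hand is free energy. The treatment of low modes after Grimme places each vibration's entropy between that of a harmonic oscillator and that of a free rotor, the softer the vibration the closer to the rotor, while zero-point energy and enthalpy stay harmonic. What does this do to the number? Free energy (1 atm, 298 K, low modes after Grimme) in place of electronic energy lifts the barrier from the separate molecules by 11.5 kcal/mol. The free-energy figure stands at a barrier that comes to 27.8 kcal/mol in free energy above the separate molecules.

One question remains open: does the zero of the count matter as well? A second zero exists for this very saddle point. In electronic energy it carries a barrier that comes to 25.4 kcal/mol in electronic energy above the complex of the two partners. The electronic barrier is 9.1 kcal/mol higher from the partners' complex than from the separate molecules. And in free energy? There the same saddle point carries a barrier that comes to 26.3 kcal/mol in free energy above the partners' complex. The potential was built to copy ωB97M-V in def2-TZVPD.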